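The forecaster thought of furan at the first look. I write the step down as drawn: `COC(=O)[C:9]1=[C:4](C(=O)C(F)(F)F)[C@@H:5]2O[C@H:1]1[CH:8]=[CH:6]2>>COC(=O)[C:9]#[C:4]C(=O)C(F)(F)F.o1[cH:5][cH:6][cH:8][cH:1]1`. As drawn, from left to right, this step is a retro-Diels-Alder loss of an alkyne from a 7-oxanorbornadiene to a furan.

I read the reactant piece by piece and commit to each item. The frame holds a six-membered carbon ring with an oxygen bridge across it. The oxygen sits between C1 and C5. One carbon path from C1 to C5 runs over C8 and C6, and those two share a double bond. The other path runs over C9 and C4, and those two share a double bond as well. C9 carries the ester group. C4 carries the trifluoroacetyl group.

Now the changes. C5-C4 and C1-C9 break. I check the count: two bonds break, and no new bond joins atoms that were apart. C9-C4 becomes the triple bond of the alkyne. C6-C8 drops to a single bond. C5-C6 and C8-C1 rise to double bonds in the furan ring as drawn. The oxygen stays where it is and ends up as the ring oxygen of furan. Two molecules leave the drawing: furan and the alkyne with one group on each end.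

I keep the numbers shut until the forecast is told. The forecaster reasoned that furan would regain its ring stabilisation. It reasoned that the tense bicycle would relax as well. The forecaster judged that these gains should ease the climb. It expected the products to sit somewhat above the reactant. It guessed a figure for the barrier from these gains.

The bonds came next in that reasoning. The forecaster pictured both bonds breaking in one uneven event. It reasoned that the trifluoroacetyl group on C4 would take up negative character better than the ester group on C9. It expected C5-C4 to be the longer and more broken bond. C1-C9 should lag and stay shorter. It guessed a stretched length for each bond.

Then the place of the saddle point. The forecaster reasoned that a step ending above the reactant should have its transition state displaced toward the products. It concluded that the transition state would be late.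

Now the calculation, one question at a time. How high does the step climb? Barriers are counted from the reactant at its lowest located minimum; unless something else is named they are given in electronic energy with zero-point energy, in the gas phase, at ωB97M-V/def2-TZVP//B3LYP-D3(BJ)/def2-SVP. I take the two ends of the step, and they carry a reaction energy in electronic energy with zero-point energy between the separate, relaxed molecules of the two sides at ωB97M-V/def2-TZVP//B3LYP-D3(BJ)/def2-SVP in the gas phase that comes to 20.7 kcal/mol. Then the climb itself: the calculation gives a 34.7 kcal/mol barrier in electronic energy with zero-point energy above the reactant at its lowest located minimum at ωB97M-V/def2-TZVP//B3LYP-D3(BJ)/def2-SVP in the gas phase. The blind forecast of 27.0 kcal/mol for the barrier in electronic energy with zero-point energy above the reactant at its lowest located minimum at ωB97M-V/def2-TZVP//B3LYP-D3(BJ)/def2-SVP in the gas phase was 7.7 kcal/mol too low.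

What about the bond to C5? The path begins with a C5-C4 distance of 1.57 Å at the reactant end of the path and reaches a C5-C4 distance of 2.61 Å at the transition state. The forecast of 2.30 Å for C5-C4 was 0.31 Å too short.

I turn to the bond on C1. This one runs from a C1-C9 distance of 1.55 Å at the reactant end of the path to a C1-C9 distance of 1.73 Å at the transition state. The forecast of 2.15 Å for C1-C9 was 0.42 Å too long.

Now the look of the transition state. By bond order is meant the Wiberg bond order in the IAO basis, by charge the IAO charge, at B3LYP-D3(BJ)/def2-SVP. I read a bond order of 0.20 for C5-C4 at the transition state and a bond order of 0.67 for C1-C9. Around the ring stand a bond order of 1.34 for C5-C6, a bond order of 1.15 for C8-C1 and a bond order of 1.56 for C6-C8. The alkyne end carries a bond order of 2.07 for C9-C4. C5-C4 stands at 80% of its change in bond order, and C1-C9 stands at 30% of its change in bond order. The two breaking bonds have made 55% of their change in bond order on average. The blind forecast that the transition state would be late does not hold: this is a central transition state.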